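Which bonds have to be made and broken in `C[S@@:4](=[O:1])[CH2:7][CH2:6]c1ccccc1F>>C[S:4][OH:1].Fc1ccccc1[CH:6]=[CH2:7]`, and what stands at the reacting atoms?

H6-O1 has to be made, and H6-C6 and C7-S4 have to be broken. The step drawn here, read from left to right, is a sulfoxide syn elimination. The left side holds one molecule, the sulfoxide `C[S@@:4](=[O:1])[CH2:7][CH2:6]c1ccccc1F`. Its sulfur, S4, carries O1 by a bond drawn double and C7 by a single bond, and S4 is drawn as a stereocentre of defined configuration. C7 is a methylene carbon at the sulfur end of a two-carbon chain. C6, at the other end of that chain, is a methylene carbon as well, and H6 is one of its two hydrogens. C6 also bears an aromatic ring with a fluorine ortho to the chain. O1 and H6 stand four bonds apart in the sulfoxide, along the path through S4, C7 and C6. The right side holds two molecules. One is methanesulfenic acid, `C[S:4][OH:1]`, in which O1 carries the former H6. Its sulfur-oxygen bond is drawn single, and S4 bears no stereocentre mark. The other is ortho-fluorostyrene, `[CH2:7]=[CH:6]c1ccccc1F`, whose alkene carbons are C6 and C7. C6-C7 rises to a double bond.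

The level is B3LYP-D3(BJ)/def2-SVP in the gas phase, for geometries and harmonic frequencies too; throughout this class one molecule becomes two; a reaction energy here is the product side's energy less the reactant side's, taken between the separate, relaxed molecules of the two sides; 298.15 K, every species an ideal gas at 1 atm. This step has an electronic reaction energy of 12.0 kcal/mol; in free energy it stands at -3.8 kcal/mol: a correction of -15.8 kcal/mol. The entropy term alone comes to -13.7 kcal/mol: two molecules move and turn freely where one did, and what was vibration is now free motion; the remaining -2.1 kcal/mol of the correction comes from zero-point energy and thermal enthalpy. For the 8,144 computed steps of whatever class in which one molecule becomes two, the largest with 24 non-hydrogen atoms, -15.1 kcal/mol is the median correction, and from -17.1 kcal/mol to -13.3 kcal/mol lie four in five; for a similar step of a class not counted here: take 15.1 kcal/mol off its electronic reaction energy; margin 2.0 kcal/mol. The margin is too narrow for some kinds of splitting, though, which take off about 18 kcal/mol. Narrowed to this class (93 counted steps) the median correction is -15.5 kcal/mol and four in five fall between -17.1 kcal/mol and -14.4 kcal/mol; this step lies inside that range. The reaction energy in free energy of a further step of this class is estimated by its electronic reaction energy less 15.5 kcal/mol, the margin being 1.6 kcal/mol (how far that range reaches from its median); the margins told here describe the correction's spread, not the reaction energy's accuracy. Worked on this step, the rule by the count of molecules gives -3.1 kcal/mol; computed: -3.8 kcal/mol; 0.7 kcal/mol apart, inside the count's margin of 2.0 kcal/mol. With the class's median instead, 12.0 kcal/mol less 15.5 kcal/mol makes -3.5 kcal/mol, 0.3 kcal/mol away from the computed -3.8 kcal/mol, inside the class's margin of 1.6 kcal/mol; on this step the class's rule is the closer of the two. A basis as small as def2-SVP describes oxidised sulfur poorly. With the geometries unchanged, a better level, ωB97M-V/def2-TZVP, gives this step an electronic reaction energy of +19.1 kcal/mol. In free energy that makes +3.3 kcal/mol, which is uphill, not downhill.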